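Take two dienes that differ in a single group, `C=C/C=C/C(F)(F)F` and `C=C/C=C/C`, and give each the same dienophile, `O=C1C=CC(=O)C(Br)=C1`. Before any energy enters, it is worth asking what the drawings alone can establish. Here are the two reactions with their reacting atoms labelled: `FC(F)(F)/[CH:7]=[CH:8]/[CH:5]=[CH2:1].O=C1C=C(Br)C(=O)[CH:9]=[CH:4]1>>O=C1C=C(Br)C(=O)[C@@H:9]2[CH2:1][CH:5]=[CH:8][C@H:7](C(F)(F)F)[C@H:4]12` and `C/[CH:7]=[CH:8]/[CH:5]=[CH2:1].O=C1C=C(Br)C(=O)[CH:9]=[CH:4]1>>C[C@@H:7]1[CH:8]=[CH:5][CH2:1][C@@H:9]2C(=O)C(Br)=CC(=O)[C@H:4]12`.

Two new bonds form, C1-C9 and C7-C4, and the reacting atoms C1, C5, C8, C7, C4 and C9 make a ring of six atoms. The drawings also settle what happens to the old bonds. C1-C5 drops to a single bond, C8-C7 drops to a single bond, C9-C4 drops to a single bond, and C5-C8 rises to a double bond.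

Where does the difference between the dienes sit? C1 is a methylene end in both drawings. C7, at the other end of the diene, carries the group that varies, one of trifluoromethyl and methyl. The varied group therefore stands directly on a reacting atom, and on the atom that has to bond to C4.

The series holds two other dienes, `[CH2:1]=[CH:5]/[CH:8]=[CH:7]/Br` and `[CH2:1]=[CH:5]/[CH:8]=[CH:7]/F`, the bromo and fluoro members. The atom bound to C7 divides the four into two pairs: carbon in the trifluoromethyl and methyl members, a halogen in the bromo and fluoro members.

The dienophile must be read with equal care, as its two reacting carbons are unlike. C9 is bonded to the carbonyl carbon that stands next to the bromine-bearing carbon, whereas C4 is bonded to the other carbonyl carbon. The bromine-bearing carbon keeps its double bond in every product drawn.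

That is as far as the structures go, and they leave several things open. How high is each barrier? Which of the two new bonds is the shorter at the transition state, and does the answer differ from member to member? Does any other quantity change along with the barrier?

A barrier means nothing until its terms are fixed, and here they are these: read every energy as electronic energy at ωB97M-V/def2-TZVP on geometries from B3LYP-D3(BJ)/def2-SVP in the gas phase unless the sentence names something else, and every barrier as measured from the separated molecules. With that settled, the calculation ranks the four dienes, in rising order of the barrier in electronic energy above the separated molecules at ωB97M-V/def2-TZVP//B3LYP-D3(BJ)/def2-SVP in the gas phase: the methyl member, 10.8 kcal/mol; the fluoro member, 13.3 kcal/mol, and the bromo member, 13.6 kcal/mol, about the same; the trifluoromethyl member, 15.4 kcal/mol. The span in question is a range of 4.6 kcal/mol between the lowest and the highest value of the barrier in electronic energy above the separated molecules at ωB97M-V/def2-TZVP//B3LYP-D3(BJ)/def2-SVP in the gas phase in the series.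

A ranking alone names no companion for the barrier, so each candidate has to be examined separately. The geometry of the transition state comes up for examination now, beginning with the bond that closes at the methylene end. The optimised structures give, in rising order of the length of C1-C9 at the transition state: the methyl member, 2.07 Å; the bromo member, 2.12 Å; the fluoro member, 2.18 Å, and the trifluoromethyl member, 2.20 Å, about the same.

Does this distance go along with the barrier?

Among the four members, in every pair that differs in both, the lower barrier in electronic energy above the separated molecules at ωB97M-V/def2-TZVP//B3LYP-D3(BJ)/def2-SVP in the gas phase goes with the shorter C1-C9 distance at the transition state; in one further pair the barrier differs though that distance does not.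

Now the bond at the carbon that carries the varied group. The same structures give, in rising order of the length of C7-C4 at the transition state: the trifluoromethyl member, 2.27 Å, and the fluoro member, 2.28 Å, about the same; the bromo member, 2.33 Å; the methyl member, 2.37 Å.

Does the C7-C4 distance go along with the barrier?

Among the four members, in every pair that differs in both, the lower barrier in electronic energy above the separated molecules at ωB97M-V/def2-TZVP//B3LYP-D3(BJ)/def2-SVP in the gas phase goes with the longer C7-C4 distance at the transition state; in one further pair the barrier differs though that distance does not.

A distance is one measure of a new bond at the transition state, and bond order is another. For that second measure, the bond orders are of Wiberg's kind, in the IAO basis, at B3LYP-D3(BJ)/def2-SVP. How far has each new bond come in the trifluoromethyl member? In the calculation, C1-C9 stands at 36% of its change in bond order at the transition state of the trifluoromethyl member, and C7-C4 stands at 34% of its change in bond order. Put as a plain statement, at the transition state of the trifluoromethyl member, C1-C9 and C7-C4 are about equally far along.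

Is the methyl member built the same way? Here C1-C9 stands at 45% of its change in bond order at the transition state of the methyl member, and C7-C4 stands at 30% of its change in bond order. The two halogen members still need checking. For one of them, C1-C9 stands at 41% of its change in bond order at the transition state of the bromo member, and C7-C4 stands at 30% of its change in bond order. For the other, C1-C9 stands at 37% of its change in bond order at the transition state of the fluoro member, and C7-C4 stands at 31% of its change in bond order.

One candidate remains, and it belongs to the whole step, from the separate molecules to the product, with the transition state left aside. For that step the calculation arrives, in rising order of the reaction energy in electronic energy between the separate, relaxed molecules of the two sides at ωB97M-V/def2-TZVP//B3LYP-D3(BJ)/def2-SVP in the gas phase: the fluoro member, -45.7 kcal/mol, and the bromo member, -44.8 kcal/mol, about the same; the methyl member, -42.4 kcal/mol, and the trifluoromethyl member, -42.4 kcal/mol, about the same.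

Does the reaction energy go along with the barrier?

Among the four members, in two of the four pairs that differ in both, the lower barrier in electronic energy above the separated molecules at ωB97M-V/def2-TZVP//B3LYP-D3(BJ)/def2-SVP in the gas phase goes with the lower reaction energy between the separate, relaxed molecules of the two sides, in the other two with the higher: the two do not go one way together; in one further pair the barrier differs though the reaction energy does not.

One question remains, on where the transition state lies along the path. The transition state is early in all four members.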